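`C/[N+:7]([CH2-:1])=[CH:2]/C#N.C/[CH:6]=[CH:4]/C=O>>C[N:7]1[CH2:1][C@H:4](C=O)[C@@H:6](C)[C@@H:2]1C#N`

`C/[N+:7]([CH2-:1])=[CH:2]/C#N.C/[CH:6]=[CH:4]/C#N>>C[N:7]1[CH2:1][C@H:4](C#N)[C@@H:6](C)[C@@H:2]1C#N`

The two reactions shown share their class: either one, taken from left to right as drawn, is a 1,3-dipolar cycloaddition of an azomethine ylide to an alkene.

The formyl member and the cyano member have the same ylide on the left: a methylene carbon C1 with a negative charge, then N7 with a positive charge and a methyl group, then C2, which carries a cyano group and is double-bonded to N7. Beside it stands an alkene with a double bond C6-C4 and a methyl group on C6. On the right of each reaction there is one neutral molecule, a five-membered ring made of N7, C1, C4, C6 and C2, and both formal charges are gone. Two bonds are new: C2-C6 and C1-C4. C6-C4 drops to a single bond, and the double bond at N7 is drawn single as well, so no link between two atoms is lost altogether. The one group changed from member to member stands on C4: a formyl group in the formyl member, a cyano group in the cyano member. On the left it sits on an alkene carbon. On the right it sits on that same atom, now a ring carbon joined to C1 and C6, so on both sides the group is attached directly to an atom whose bonds change.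

Reaction energies are ranked with their signs, the more negative being the lower, and not ranked at 1.0 kcal/mol or less apart; right-hand side less left-hand side, taken between the separate, relaxed molecules of the two sides: that is either member's reaction energy; in the solvent model no structure is relaxed again: reactants and products stand as optimised in the gas phase; the four reaction energies are electronic energies, computed at B3LYP-D3(BJ)/def2-SVP.

The formyl member's reaction energy in the gas phase amounts to -51.2 kcal/mol, the cyano member's to -52.7 kcal/mol: a difference of 1.5 kcal/mol, and the cyano member lies lower.

In a conductor-like polarizable continuum model of acetonitrile the formyl member shows a reaction energy of -45.3 kcal/mol, the cyano member one of -47.8 kcal/mol: the cyano member is lower in reaction energy by 2.5 kcal/mol.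

Subtracting the formyl member's reaction energy from the cyano member's gives the energy of a formal exchange: the cyano member's reaction forwards, the formyl member's backwards.

The shifts from the gas phase to the conductor-like model of acetonitrile are +5.9 kcal/mol (the formyl member) and +4.9 kcal/mol (the cyano member); the difference between the two changes by 1.0 kcal/mol, from -1.5 kcal/mol to -2.5 kcal/mol.

The count for this class covers 381 pairs built from 354 reactions: 0.5 kcal/mol is the median size of a difference's change, 4.3 kcal/mol that of a reaction energy's shift; in eight pairs out of ten the change is 1.0 kcal/mol or less; a lower member can be named in the gas phase in 298 pairs: in the conductor-like model of acetonitrile the same member is lower in 280, the other in none, and the call is too close in 18; this pair was itself counted.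

For a pair of the class that was not counted, the difference in the conductor-like model of acetonitrile can be put equal to the one in the gas phase, a rule that is off by 1.0 kcal/mol or less eight times out of ten; of the 298 ranked pairs the ranking survives in 280; single reaction energies are shifted at least twice as much, 4.3 kcal/mol against 0.5 kcal/mol in the median; the accuracy of the continuum model is not what these counts test.

In this pair the difference changes by 1.0 kcal/mol, within the rule's 1.0 kcal/mol; the ranking is the same both times: the cyano member lies lower in the gas phase and in the conductor-like model of acetonitrile.

How often such an estimate holds was counted on some computed cases of the class; for further cases it may hold less often.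

With the geometries unchanged, a better level, ωB97M-V/def2-TZVP, gives gas-phase reaction energies of -59.3 kcal/mol for the formyl member and -60.8 kcal/mol for the cyano member.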